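`C[C:9](=O)[O:8]/[C:3](C)=[N:7]/c1ccc(C#N)cc1`

The bond N7-C9 has to be made and the bond O8-C9 has to be broken in the reaction as drawn: `C[C:9](=O)[O:8]/[C:3](C)=[N:7]/c1ccc(C#N)cc1>>C[C:9](=O)[N:7](c1ccc(C#N)cc1)[C:3](C)=[O:8]`. As drawn, from left to right, this step is a Mumm rearrangement.

On the left stands an acyclic O-acyl isoimide. Its bridging oxygen, O8, is bonded by single bonds to two carbons, C9 and C3. C9 belongs to an acetyl group: besides O8, it carries a methyl group and a doubly bonded carbonyl oxygen. C3 carries a methyl group and is joined to N7 by a double bond. N7 has one further bond, a single bond to a benzene ring, and that ring bears a cyano group para to N7. On this side N7 carries no hydrogen and has no bond to C9.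

On the right stands an imide with N7 at its centre. Three carbons are bonded to this nitrogen: C3, C9 and the ring carbon. C3 and C9 are each the carbonyl carbon of an acetyl group, and the product therefore has two acetyl groups on one nitrogen. N7-C9 is the new bond on the product side, and O8-C9 is gone: C9 passes from O8 to N7, taking its methyl group and its carbonyl oxygen with it. C3-O8 rises to a double bond, and C3-N7 drops to a single bond. O8, a bridge between two carbons on the left, is a terminal carbonyl oxygen on the right.

By reaction energy is meant the difference between the reactant and the product, each at its lowest located minimum; all energies are electronic energies in the gas phase; both levels are run on one set of geometries, from B3LYP-D3(BJ)/def2-SVP. The reaction energy of this step is -9.7 kcal/mol at B3LYP/def2-SVP, -12.4 kcal/mol at B3LYP-D3(BJ)/def2-SVP: a shift of -2.7 kcal/mol. In this class, with 147 steps counted, shifts run from -3.3 kcal/mol to -1.1 kcal/mol in eight cases of ten, with a median of -2.5 kcal/mol; among those counted, this step lies inside that span. As to a further step of the class, its reaction energy at B3LYP/def2-SVP less 2.5 kcal/mol stands for the one at B3LYP-D3(BJ)/def2-SVP, with a margin of 1.4 kcal/mol (how far that span reaches from its median); it is the shift's spread that the margin measures: how near either level comes to the true value is another matter. On this step: -9.7 kcal/mol less 2.5 kcal/mol gives -12.2 kcal/mol; at B3LYP-D3(BJ)/def2-SVP the calculation gives -12.4 kcal/mol; the two values lie 0.2 kcal/mol apart, inside the margin.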